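When a diazo compound adds across a terminal alkyne, which alkyne carbon takes the nitrogen, the substituted one or the terminal one? Let us put both partners on the board: `CC[C:4](C)=[N+:3]=[N-:9]` and `OC[C:5]#[CH:8]`. In the diazo compound, C4 carries a methyl and an ethyl group and is joined to N3, and N3 is joined to the terminal nitrogen, N9. In the alkyne, C5 bears the hydroxymethyl group, C8 is the terminal carbon with its hydrogen, and a triple bond joins the two.

Four atoms have to find partners: C4 and N9 on one side, C5 and C8 on the other. N3 stands in the middle and makes no new bond. The fork lies in how the four atoms pair up.

We start with the substituted carbon at nitrogen path. Here N9-C5 forms and C4-C8 forms, as in `CC[C:4](C)=[N+:3]=[N-:9].OC[C:5]#[CH:8]>>CC[C@:4]1(C)[N:3]=[N:9][C:5](CO)=[CH:8]1`, and the product is `CC[C@@:4]1(C)[CH:8]=[C:5](CO)[N:9]=[N:3]1`. On the substituted carbon at carbon path the pairs are swapped: N9-C8 forms and C4-C5 forms, as in `CC[C:4](C)=[N+:3]=[N-:9].OC[C:5]#[CH:8]>>CC[C@@:4]1(C)[N:3]=[N:9][CH:8]=[C:5]1CO`, and the product is `CC[C@@:4]1(C)[N:3]=[N:9][CH:8]=[C:5]1CO`. Each product is a ring of five atoms, made up of C4, N3, N9 and the two alkyne carbons, and in each of them C4-N3 drops to a single bond and C5-C8 drops to a double bond.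

So what do we want to know? How far have the new bonds come at each saddle point? How high is each barrier? And what sets the two transition states apart?

We need one convention for the first question. By bond order is meant the Wiberg bond order in the IAO basis, at B3LYP-D3(BJ)/def2-SVP. Take the substituted carbon at nitrogen path again. Its optimised saddle point has C4-C8 at 2.20 Å and N9-C5 at 2.45 Å at the transition state of the substituted carbon at nitrogen path. In terms of progress, the two forming bonds have made 25% of their change in bond order on average.

Now we move to the substituted carbon at carbon path. The calculation locates a saddle point with C4-C5 at 2.32 Å and N9-C8 at 2.28 Å at the transition state of the substituted carbon at carbon path. For this structure, the two forming bonds have made 25% of their change in bond order on average.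

With both structures on the board, we come to the barriers. The level is ωB97M-V/def2-TZVP//B3LYP-D3(BJ)/def2-SVP in the gas phase and the energies are given in electronic energy, unless something else is named; a barrier is counted from the separated molecules. Setting the two paths side by side, going from the substituted carbon at nitrogen path to the substituted carbon at carbon path raises the barrier in electronic energy above the separated molecules at ωB97M-V/def2-TZVP//B3LYP-D3(BJ)/def2-SVP in the gas phase by 1.9 kcal/mol, from 8.9 kcal/mol to 10.8 kcal/mol. Back at our opening question, the substituted carbon at nitrogen path is favoured over the substituted carbon at carbon path, of the paths computed.

What sets the two transition states apart? We begin with where they stand on their paths: the transition state is early in both paths. How far have the forming bonds come in each structure? The mean share of their change in bond order that the two forming bonds have made at the transition state of the substituted carbon at nitrogen path, 25%, and that at the transition state of the substituted carbon at carbon path, 25%, are about the same. And how evenly do the two new bonds share the work within each structure? The synchronicity at the transition state of the substituted carbon at carbon path, 0.94, is larger than that at the transition state of the substituted carbon at nitrogen path, 0.80. We can look closer at the second structure, asking about its two forming bonds one against the other: C4-C5 and N9-C8 are about equally far along at the transition state of the substituted carbon at carbon path.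

That leaves the two rings themselves, which differ in where the hydroxymethyl group stands. The ring with C5 on nitrogen comes out with a reaction energy of -62.3 kcal/mol in electronic energy between the separate, relaxed molecules of the two sides at ωB97M-V/def2-TZVP//B3LYP-D3(BJ)/def2-SVP in the gas phase on the substituted carbon at nitrogen path. Its rival, with C8 on nitrogen, comes out with a reaction energy of -61.3 kcal/mol in electronic energy between the separate, relaxed molecules of the two sides at ωB97M-V/def2-TZVP//B3LYP-D3(BJ)/def2-SVP in the gas phase on the substituted carbon at carbon path.

To finish, we write one further pair of barriers beside the gap on the board: the barrier in electronic energy above the separated molecules at B3LYP-D3(BJ)/def2-SVP in the gas phase on the substituted carbon at nitrogen path, 5.0 kcal/mol, is lower than that on the substituted carbon at carbon path, 7.9 kcal/mol.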